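The forecaster saw the structures, the bonds that change, the level and the medium, and it saw no number from the calculation. The reaction as drawn is `N#CC[C:1]#[N+:4][S-:5].C[C:8](C)=[CH:6]c1ncco1>>C[C:8]1(C)[C:1](CC#N)=[N:4][S:5][C@@H:6]1c1ncco1`. As drawn, from left to right, this step is a 1,3-dipolar cycloaddition of a nitrile sulfide to an alkene. Partner A is `N#CC[C:1]#[N+:4][S-:5]`, which bears C1, N4 and S5, and partner B is `C[C:8](C)=[CH:6]c1ncco1`, which bears C6 and C8.

Start with what the drawing shows. In partner A, C1 carries the cyanomethyl group and is triply bonded to N4, and N4 is bonded to S5 at the end of the chain. In partner B, C6 carries one hydrogen and the oxazolyl ring, C8 carries two methyl groups, and a double bond joins the two carbons. Two bonds form, C1-C8 and S5-C6. C8-C6 drops to a single bond. C1-N4 is a triple bond as drawn and a double bond in the product. The product is a five-membered ring.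

The forecaster reasoned that nitrile sulfides were reactive dipoles with a small frontier-orbital gap toward alkenes. The two methyl groups on C8 and the cyanomethyl group on C1 should make the approach at C1-C8 pay a price. The forecaster concluded that this would raise the barrier somewhat. Counting the free-energy barrier from the complex should add a further cost as the partners lock into the ring-forming shape. The forecaster argued that sulfur bonds were intrinsically longer, so S5-C6 should be the longer of the two forming bonds. It judged that both forming bonds would remain stretched and that the transition state would be central.

On to the calculation. The level is B3LYP-D3(BJ)/def2-TZVP//B3LYP-D3(BJ)/def2-SVP in the gas phase and the energies are given in free energy (harmonic, 1 M), unless something else is named; a barrier is counted from the complex of the two partners. The whole step comes out with a -23.1 kcal/mol reaction energy in free energy (harmonic, 1 M) between the minima at the two ends of the path at B3LYP-D3(BJ)/def2-TZVP//B3LYP-D3(BJ)/def2-SVP in the gas phase. For a first look at the climb, the calculation places a barrier of 3.4 kcal/mol in electronic energy above the separated molecules at B3LYP-D3(BJ)/def2-SVP in the gas phase. Next comes a barrier of 19.3 kcal/mol in free energy (harmonic, 1 M) above the complex of the two partners at B3LYP-D3(BJ)/def2-TZVP//B3LYP-D3(BJ)/def2-SVP in the gas phase. The blind forecast of 21.0 kcal/mol for the barrier in free energy (harmonic, 1 M) above the complex of the two partners at B3LYP-D3(BJ)/def2-TZVP//B3LYP-D3(BJ)/def2-SVP in the gas phase lies 1.7 kcal/mol over the calculated value and counts as a hit.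

What goes into that climb? The electronic distortion energy of partner B at B3LYP-D3(BJ)/def2-SVP in the gas phase, 9.1 kcal/mol, is smaller than that of partner A, 14.2 kcal/mol. Against that cost stands an electronic interaction energy of -20.0 kcal/mol between the two distorted partners at the transition state at B3LYP-D3(BJ)/def2-SVP in the gas phase.

Next, the geometry of the saddle point. The optimised structure has a C1-C8 distance of 2.22 Å at the transition state, and the forecast of 2.25 Å for C1-C8 is 0.03 Å longer than the calculated value and counts as a hit. At the sulfur end it shows an S5-C6 distance of 2.88 Å, and the forecast of 2.50 Å for S5-C6 is 0.38 Å shorter than the calculated value. The closed ring has a C1-C8 distance of 1.54 Å at the product end of the path and an S5-C6 distance of 1.88 Å.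

How far have the bonds changed by then? The bond orders are of Wiberg's kind, in the IAO basis and the charges are IAO charges, at B3LYP-D3(BJ)/def2-SVP. The forming bonds show a C1-C8 bond order of 0.30 at the transition state and an S5-C6 bond order of 0.20. The multiple bonds of the partners stand at a C1-N4 bond order of 2.15 and a C8-C6 bond order of 1.49. On charge transfer, partner B has given up 0.03 e of charge at the transition state, and partner A has taken up 0.03 e of charge at the transition state. The sulfur atom appears on the path as S5 with a charge of -0.09 e at the reactant end of the path and then as S5 with a charge of 0.03 e at the transition state.

Last comes the shape of the path. Along the path the bonds change in one stage, with a synchronicity of 0.82 at the transition state. C1-C8 has made 31% of its change in bond order at the transition state, and S5-C6 has made 22% of its change in bond order. On average the two forming bonds stand at 26% of their change in bond order. The blind forecast that the transition state would be central does not hold: this is an early transition state. For steps of this kind the more reliable ωB97M-V/def2-TZVP puts the reaction energy about 11 kcal/mol lower than B3LYP-D3(BJ)/def2-TZVP does, which would make it about -34 kcal/mol in free energy for this step. On the same geometries ωB97M-V/def2-TZVP puts this step's barrier above the complex of the two partners about 3 kcal/mol higher than B3LYP-D3(BJ)/def2-TZVP does.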